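Start with the molecule as drawn, `C[C:1](=O)[CH:8](N)[CH2:3][OH:4]`. C8 sits in the middle and carries an amino group. On one side of it is C1, the carbonyl carbon of an acetyl group, which also bears a methyl group. On the other side is C3, a methylene carbon that holds the hydroxyl oxygen O4. The products are `N[CH:8]=[CH2:3]` and `C[C:1](=O)[OH:4]`. To get there, the acetyl carbon has to let go of C8 and pick up the hydroxyl oxygen, hydrogen included. In bond terms, C1-O4 forms, C8-C1 breaks and C3-O4 breaks. What is left of the carbon chain becomes the alkene: C8-C3 rises to a double bond, with the amino group still on C8.

All of this takes place in one step. At the saddle point the reacting atoms C1, C8, C3 and O4 form a ring of four atoms. The saddle point and the minima on either side of it were optimised at B3LYP-D3(BJ)/def2-SVP in the gas phase, and every other level named below is a single point on those geometries.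

Two questions are open for somebody who wants to quote a number for this fragmentation. How high is the barrier? And how far does the answer depend on the level that is asked? One convention comes before any number: energies are given in electronic energy at B3LYP-D3(BJ)/def2-SVP in the gas phase, unless something else is named, and a barrier is counted from the minimum at the reactant end of the path.

As for the height of the climb, with the saddle point and the minima on both sides kept as optimised at B3LYP-D3(BJ)/def2-SVP, the barrier in electronic energy above the minimum at the reactant end of the path in the gas phase comes to 62.2 kcal/mol at B3LYP-D3(BJ)/def2-SVP, 62.3 kcal/mol at B3LYP/def2-SVP, 66.8 kcal/mol at M06-2X/def2-TZVP and 64.4 kcal/mol at ωB97M-V/def2-TZVP.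

What does the dispersion correction do to this saddle point? In the calculation, at B3LYP-D3(BJ)/def2-SVP, in electronic energy, the D3(BJ) dispersion term moves the barrier, counted from the minimum at the reactant end of the path, by 0.0 kcal/mol, which counts as about the same.

Next, where do acetic acid and the enamine lie against the starting amino ketone? The geometry's own level has a reaction energy of -5.6 kcal/mol in electronic energy between the minima at the two ends of the path at B3LYP-D3(BJ)/def2-SVP in the gas phase. The same method with the dispersion term left out yields a reaction energy of -7.5 kcal/mol in electronic energy between the minima at the two ends of the path at B3LYP/def2-SVP//B3LYP-D3(BJ)/def2-SVP in the gas phase. The third single point comes with a reaction energy of -2.6 kcal/mol in electronic energy between the minima at the two ends of the path at M06-2X/def2-TZVP//B3LYP-D3(BJ)/def2-SVP in the gas phase. From the fourth comes a reaction energy of -2.9 kcal/mol in electronic energy between the minima at the two ends of the path at ωB97M-V/def2-TZVP//B3LYP-D3(BJ)/def2-SVP in the gas phase.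

That leaves the shifts in the barrier against the geometry's own level, in the same order. Set against B3LYP-D3(BJ)/def2-SVP, M06-2X/def2-TZVP//B3LYP-D3(BJ)/def2-SVP raises the barrier, counted from the minimum at the reactant end of the path, by 4.6 kcal/mol, both in electronic energy in the gas phase. Set against B3LYP-D3(BJ)/def2-SVP, ωB97M-V/def2-TZVP//B3LYP-D3(BJ)/def2-SVP raises the barrier, counted from the minimum at the reactant end of the path, by 2.2 kcal/mol, both in electronic energy in the gas phase.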